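`COC(=O)C[N+:9](=[CH2:3])[O-:6].COC(=O)OC[C:4]#[CH:1]`

Start with the ring of five reacting atoms, class: C3, N9 and O6 come from one molecule, C4 and C1 from the other. Here is the reaction as drawn, with those atoms labelled: `COC(=O)C[N+:9](=[CH2:3])[O-:6].COC(=O)OC[C:4]#[CH:1]>>COC(=O)C[N:9]1[CH2:3][C:4](COC(=O)OC)=[CH:1][O:6]1`. The step drawn here, read from left to right, is a 1,3-dipolar cycloaddition of a nitrone to an alkyne.

Now read the two partners. In `COC(=O)C[N+:9](=[CH2:3])[O-:6]` you see N9 with a formal positive charge. It carries a double bond to the methylene carbon C3 and a single bond to O6, which holds a formal negative charge. Its third neighbour is a methylene group that leads to the ester group. In `COC(=O)OC[C:4]#[CH:1]` you see the triple bond C4-C1. C1 is the terminal carbon and keeps its hydrogen. C4 bears a methylene group that leads to the carbonate group.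

Now set the right side of the drawing against the left, and take your time over `COC(=O)C[N:9]1[CH2:3][C:4](COC(=O)OC)=[CH:1][O:6]1`. Two bonds form: C3-C4 and O6-C1. C3-N9 drops to a single bond. C4-C1 is a triple bond on the left and a double bond on the right. The drawing keeps N9 joined to O6, and you can trace the closed ring with your finger: N9 to C3, C3 to C4, C4 to C1, C1 to O6, O6 back to N9.

Now to the path itself. Bond orders are Wiberg bond orders in the IAO basis and charges are IAO charges. Here the level is B3LYP-D3(BJ)/def2-SVP in the gas phase, energies are told in electronic energy and a barrier is measured from the complex of the two partners, save where something else is named.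

How far apart do C3 and C4 stand, and O6 and C1? 24% of the way along the stretch of the path in which the bonds change, the electronic energy at B3LYP-D3(BJ)/def2-SVP in the gas phase lies 13.5 kcal/mol above the complex of the two partners; C3-C4 measures 2.44 Å (bond order 0.14), O6-C1 measures 2.30 Å (0.15).

Where does the transition state lie? The transition state is reached at 41% of the stretch of the path in which the bonds change.

How high is the barrier? The climb comes out as a 16.3 kcal/mol barrier in electronic energy above the complex of the two partners at B3LYP-D3(BJ)/def2-SVP in the gas phase. Beside it stands an 18.7 kcal/mol barrier in electronic energy above the complex of the two partners at ωB97M-V/def2-TZVP//B3LYP-D3(BJ)/def2-SVP in the gas phase.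

How far have the bonds come at that saddle point? Judged by how far the bond changes have come at the transition state, 30% on average (under 40% early, over 60% late), the transition state is early; the per cent of the stretch says where it lies on the way, which is another measure. The path runs in one stage.

Look again at C3-C4 and O6-C1, this time on the descent from the saddle point. 77% of the way along the stretch of the path in which the bonds change, the electronic energy at B3LYP-D3(BJ)/def2-SVP in the gas phase lies 7.2 kcal/mol below the complex of the two partners; C3-C4 measures 1.75 Å (bond order 0.83), O6-C1 measures 1.75 Å (0.77). At 77% of that stretch the path is not yet at its end: the energy there lies 35.8 kcal/mol above the minimum at the product end of the path. The calculation gives a -43.0 kcal/mol reaction energy in electronic energy between the minima at the two ends of the path at B3LYP-D3(BJ)/def2-SVP in the gas phase.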